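`Cl[C:8]([CH:2]=[C:10]=[O:4])=[O:9].C[Si](C)(C)[C:7]#[CH:3]>>C[Si](C)(C)[c:7]1[o:9][c:8](Cl)[cH:2][c:10](=[O:4])[cH:3]1`

`Cl[C:8]([CH:2]=[C:10]=[O:4])=[O:9].Cl[C:7]#[CH:3]>>Cl[c:8]1[cH:2][c:10](=[O:4])[cH:3][c:7](Cl)[o:9]1`

Each of the two reactions drawn here, read from left to right, is a [4+2] cycloaddition of an alpha-oxoketene with an alkyne to a 4H-pyran-4-one.

The trimethylsilyl member and the chloro member start from the same ketene partner, `[O:4]=[C:10]=[CH:2][C:8](=[O:9])Cl`. Its three-carbon chain runs from the acid chloride carbon C8, which carries chlorine and the oxygen O9, through the CH carbon C2 to the ketene carbon C10 with its oxygen O4. The other partner in each case is a terminal alkyne, with C7 triple-bonded to C3 and a hydrogen on C3. In the trimethylsilyl member, `[CH:3]#[C:7][Si](C)(C)C`, C7 carries the trimethylsilyl group. In the chloro member, `[CH:3]#[C:7]Cl`, C7 carries a chlorine atom. That is the one group changed, and it sits directly on an atom that takes a new bond. Two bonds form in each reaction: O9-C7 and C10-C3. No bond breaks outright. C8-C2 rises to a double bond, O9-C8 drops to a single bond, C2-C10 drops to a single bond, and C7-C3 goes from triple to double. The new six-membered ring runs C7, O9, C8, C2, C10, C3, with O4 as the carbonyl oxygen on C10 and chlorine on C8. The products are `C[Si](C)(C)c1cc(=O)cc(Cl)o1` for the trimethylsilyl member and `O=c1cc(Cl)oc(Cl)c1` for the chloro member.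

The two barriers have the same kind of zero: the separated molecules; the numbers compared are barriers at B3LYP-D3(BJ)/def2-SVP in the gas phase; no structure is optimised anew for the other kind of energy: geometries and harmonic frequencies are those of B3LYP-D3(BJ)/def2-SVP; at 1.0 kcal/mol or less a gap counts as too close to call; a free energy here means 298.15 K and an ideal gas at 1 atm for every molecule; two freely moving molecules have become one body at the saddle point, which trades translation and rotation for vibration, and the free energy counts this trade where the electronic energy does not.

In electronic energy the calculation gives 11.7 kcal/mol for the trimethylsilyl member and 16.2 kcal/mol for the chloro member: the trimethylsilyl member has the lower barrier, by 4.5 kcal/mol.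

In free energy the barrier is 24.4 kcal/mol for the trimethylsilyl member and 27.4 kcal/mol for the chloro member, a gap of 3.0 kcal/mol with the trimethylsilyl member as the lower.

Going from electronic energy to free energy, the barrier of the trimethylsilyl member moves by +12.7 kcal/mol, that of the chloro member by +11.2 kcal/mol; the gap, the chloro member's barrier less the trimethylsilyl member's, goes from +4.5 kcal/mol to +3.0 kcal/mol: a move of 1.5 kcal/mol.

Over 299 counted pairs, made of 216 reactions of this class, 12.7 kcal/mol is the median size of a barrier's move and 0.5 kcal/mol that of a gap's; eight of ten gaps move by 0.8 kcal/mol or less; where the gap is called in electronic energy, in 196 pairs, the order holds in free energy in 170, turns in none and is too close to call in 26; this pair is one of those counted.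

Should a further pair of this class come up, what the gap is in electronic energy serves as the estimate in free energy, and eight of ten stay within 0.8 kcal/mol of that; the barriers themselves move at least twice as far: 12.7 kcal/mol in the median against 0.5 kcal/mol; the 0.8 kcal/mol comes from the spread of the gaps' moves and says nothing of the error of the harmonic treatment.

For this pair the gap's move is 1.5 kcal/mol: beyond the 0.8 kcal/mol that covers eight cases of ten; the order of the two holds, with the trimethylsilyl member the lower in electronic energy as in free energy.

How often such an estimate holds was counted on some computed cases of the class; for further cases it may hold less often.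

With the geometries unchanged, a better level, ωB97M-V/def2-TZVP, gives electronic barriers of 20.4 kcal/mol for the trimethylsilyl member and 24.0 kcal/mol for the chloro member.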